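Which bonds change in `CN(C)[C:2]([O:9][C@H:5](C=O)[CH:3]=[CH2:1])=[CH2:6]>>CN(C)[C:2](=[O:9])[CH2:6][CH2:1]/[CH:3]=[CH:5]\C=O`, and how far can I rely on one computed barrier for it?

Start here: the new bond C6-C1 has to be made, and O9-C5 has to be broken. As drawn, from left to right, this step is a Claisen-type [3,3]-sigmatropic rearrangement of an allyl vinyl or allyl aryl ether, sulfide or amine.

Take the reactant atom by atom. O9 is the ether oxygen, and it links C2 to C5. C2 belongs to a carbon-carbon double bond whose other end, C6, is a methylene group. C2 also carries a dimethylamino group, which gives it nitrogen and oxygen as neighbours beside C6. On the far side of the oxygen, C5 is a stereocentre, drawn with one definite configuration. It bears a hydrogen, a formyl group and C3, and C3 is the inner carbon of a vinyl group whose methylene end is C1. The formyl group stands outside the chain of reacting atoms, which runs C6, C2, O9, C5, C3, C1. The two methylene ends of that chain, C6 and C1, are the atoms that meet.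

Now the remaining changes. O9 keeps C2 as its one bonded neighbour: C2-O9 rises to a double bond, and C6-C2 drops to a single bond. At the other end of the chain, C5-C3 rises to a double bond, and C3-C1 drops to a single bond. At the saddle point the six reacting atoms form a ring, in a chair shape.

The product is an open chain. Its new features are a dimethylamide group at C2, a link of two methylene groups, C6 and C1, and a formyl group on a double bond drawn cis, with the stereocentre at C5 gone.

Electronic energies in the gas phase, barriers from the reactant at its lowest located minimum; both levels on geometries from B3LYP-D3(BJ)/def2-SVP.

The barrier of this step: 27.9 kcal/mol at M06-2X/def2-TZVP; 27.0 kcal/mol at ωB97M-V/def2-TZVP; the move, -0.9 kcal/mol.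

That move has a median of -1.1 kcal/mol in its class (2,091 steps computed alike) and runs from -1.6 kcal/mol to -0.2 kcal/mol in eight of ten: this step lies inside that span.

The barrier at M06-2X/def2-TZVP with the class's median added came within 0.9 kcal/mol of the barrier at ωB97M-V/def2-TZVP in eight of ten or more of these steps: allow for as much on a next step of the class.

Tried on this step: 26.8 kcal/mol expected, 27.0 kcal/mol found at ωB97M-V/def2-TZVP: off by 0.2 kcal/mol, inside the allowance.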